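What does this one step cost? `O=C(c1ccc(cc1)Cl)N[C@@H]1[C@H:2]([C@@H](O[C@@H]1CO)n1c2c(c(NC3CCCC3)ncn2)nc1)O.c12C([N:5](C(c2cccc1)=O)[O:8])=O>>N(C1CCCC1)c1c2c(ncn1)n(cn2)[C@H]1[C:2](O)[C@@H](NC(=O)c2ccc(cc2)Cl)[C@H](O1)CO.c1ccc2c(c1)C([N:5](C2=O)[OH:8])=O`. Read left to right, the step is a hydrogen atom transfer to the phthalimide N-oxyl radical.

Begin with the left side. The substrate holds C2 in a ring, and C2 carries a hydroxyl group and H2. Its two ring neighbours are the carbon bearing the amide nitrogen and the carbon bearing both the ring oxygen and the bicyclic ring system. The phthalimide oxyl holds O8 on N5, and N5 stands between two carbonyl groups. H2-O8 forms and C2-H2 breaks. On the right, C2 keeps its hydroxyl group and O8 carries the former H2.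

What must be known next? How long is C2-H2 on the left, and how long are the two bonds to H2 in the transition structure? The substrate has C2-H2 at 1.09 Å at the start of the path. The calculation places H2-O8 at 1.20 Å and C2-H2 at 1.35 Å in the transition structure. The new hydroxyl group on the right has H2-O8 measuring 0.98 Å at the path's end.

What of N5-O8, the bond next to the one that forms? The oxyl has N5-O8 of length 1.25 Å in the path's first minimum. Two further structures carry N5-O8 at 1.33 Å at the saddle point and N5-O8 at 1.37 Å in the path's last minimum.

Only now comes the energy, and two things have to be known: how high the barrier stands and where the step finishes. For these numbers, counting starts at the partners' complex, with gas-phase free energy (298 K, 1 atm, low modes after Grimme). Both geometries and energies come from OrbMol v2, a neural network potential. The potential mimics ωB97M-V/def2-TZVPD. Electronic energies were corrected by a small network trained on similar steps at the potential's target DFT level. How high, then? The step carries a 25.1 kcal/mol barrier. And where does it finish? The balance of the step is a reaction energy of 16.8 kcal/mol, between the path's two minima, with the products together as one complex. The barrier counts from a single arrangement and conformer of the partners, and a lower one is not ruled out. The correction enters the electronic energy only, and the thermal terms are the potential's own.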